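`N#CC[N:9]=[N+:8]=[N-:5].COC(=O)[CH:6]=[C:3](C)C>>COC(=O)[C@@H:6]1[N:5]=[N:8][N:9](CC#N)[C:3]1(C)C`

`N#CC[N:9]=[N+:8]=[N-:5].CC(=O)O[CH:6]=[C:3](C)C>>CC(=O)O[C@@H:6]1[N:5]=[N:8][N:9](CC#N)[C:3]1(C)C`

Read from left to right, both reactions drawn here are of one class: each is a 1,3-dipolar cycloaddition of an azide to an alkene.

One group is swapped between these two drawings, and it stands on C6 of the alkene, an atom that gains a new bond: the methoxycarbonyl member has a methoxycarbonyl group there, tied to C6 through its carbonyl carbon, and the acetoxy member has an acetoxy group, tied to C6 through its single-bonded oxygen. Everything else is the same in both. The azide is cyanomethyl azide, a chain of three nitrogens: N9 carries the cyanomethyl group, N8 sits in the middle and N5 is the free end. The alkene has a double bond between C3 and C6, with two methyl groups on C3 and one hydrogen plus the swapped group on C6. Two bonds form, N9-C3 and N5-C6, so the ends of the azide close onto the two alkene carbons. C3-C6 drops to a single bond, and N9-N8 drops to a single bond. No bond breaks outright. Each product is a triazoline, a five-membered ring of N9, N8, N5, C6 and C3 with a double bond between N5 and N8. The ring carries the cyanomethyl group on N9, the two methyl groups on C3, and on C6 the hydrogen and the swapped group.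

The kind of energy and the level stay the same throughout: electronic energy, at B3LYP-D3(BJ)/def2-SVP; one set of geometries, from the gas phase, serves both media; either member's barrier starts from the separated molecules; which barrier is the lower is said only for gaps over 1.0 kcal/mol.

The barriers in the gas phase are 12.3 kcal/mol for the methoxycarbonyl member and 13.7 kcal/mol for the acetoxy member; between the two lies a gap of 1.4 kcal/mol, the methoxycarbonyl member being the lower.

In a conductor-like polarizable continuum model of toluene, the methoxycarbonyl member has a barrier of 12.8 kcal/mol and the acetoxy member one of 14.3 kcal/mol; between the two lies a gap of 1.5 kcal/mol, the methoxycarbonyl member being the lower.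

The methoxycarbonyl member's barrier moves by +0.5 kcal/mol from the gas phase to the conductor-like model of toluene, the acetoxy member's by +0.6 kcal/mol; the acetoxy member's barrier less the methoxycarbonyl member's makes a gap of +1.4 kcal/mol before the change and of +1.5 kcal/mol after, a move of 0.1 kcal/mol.

For the 490 pairs counted in this class, which 505 reactions make up, by size, the median move is 0.8 kcal/mol for a barrier and 0.3 kcal/mol for a gap, and eight gaps of ten move by 0.6 kcal/mol or less; 278 of the pairs have a gap that is called in the gas phase: in the conductor-like model of toluene the order is kept in 253 of these, turned round in none and too close to call in 25; the count holds this pair too.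

As for a further pair of this class, take the gap in the gas phase as the estimate of the gap in the conductor-like model of toluene, usually to within 0.6 kcal/mol; a barrier by itself moves by 0.8 kcal/mol in the median, at least twice as far as a gap (0.3 kcal/mol); the 0.6 kcal/mol comes from the spread of the gaps' moves and holds nothing of the error of the continuum model.

For this pair the gap's move is 0.1 kcal/mol: within the 0.6 kcal/mol of eight in ten; the pair's order holds: the methoxycarbonyl member has the lower barrier in the gas phase and in the conductor-like model of toluene.

How often such an estimate holds was counted on some computed cases of the class; for further cases it may hold less often.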